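What did the forecaster think on seeing the structures? The drawing is `CO[C:8]1=[C:1](OC)[C@@H:7](C)[C:9]1=O>>CO[C:8](/[C:1](OC)=[CH:7]\C)=[C:9]=O`. The forecaster reasoned that everything would hang on the sigma bond from carbonyl carbon C9 to saturated ring carbon C7. The left side is a four-membered ring of C8, C1, C7 and C9, with a double bond between C8 and C1, a carbonyl oxygen on C9, a methyl group on C7 and a methoxy group on each of C8 and C1. On the right that ring is open: C9-C7 breaks, C1-C7 rises to a double bond, C8-C1 drops to a single bond and C9-C8 rises to a double bond.

As drawn, from left to right, this step is an electrocyclic ring opening of a cyclobutenone to a vinylketene.

What would have to be known to put a height on this step? The forecaster reasoned that the two methoxy groups would be of limited help, since neither would donate directly into the breaking bond. It expected no dramatic lowering of the barrier against the unsubstituted ring. The forecaster argued that opening the four-membered ring would be the main driving force, and it thought that the high-energy ketene would offset part of that. And what of the saddle point? The forecaster pictured C9-C7 there as stretched yet short of broken. It thought the electrons would be partway through their reorganisation. The forecaster concluded that the transition state would be central, since it assumed a midway geometry and a step roughly thermoneutral to modestly exothermic.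

Now for what can be checked, one question at a time. Does anything stand between the two ends of the path? The path runs in one stage. An energy means nothing until its terms are fixed: energies are given in electronic energy at ωB97M-V/def2-TZVP//B3LYP-D3(BJ)/def2-SVP in the gas phase, unless something else is named, and a barrier is counted from the minimum at the reactant end of the path. The height of the saddle point is the next thing to pin down. With the saddle point and the minima on both sides kept as optimised at B3LYP-D3(BJ)/def2-SVP, the barrier in electronic energy above the minimum at the reactant end of the path in the gas phase comes to 30.2 kcal/mol at B3LYP-D3(BJ)/def2-SVP, 29.6 kcal/mol at B3LYP-D3(BJ)/6-31G(d), 34.2 kcal/mol at PBE0-D3(BJ)/def2-SVP, 35.4 kcal/mol at ωB97X-D/6-311+G(d,p) and 33.9 kcal/mol at ωB97M-V/def2-TZVP. The blind forecast of 30.0 kcal/mol for the barrier in electronic energy above the minimum at the reactant end of the path at ωB97M-V/def2-TZVP//B3LYP-D3(BJ)/def2-SVP in the gas phase was 3.9 kcal/mol too low.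

Does the surrounding medium move that figure? Going from the gas phase to the SMD (solvation model based on density) continuum model of acetonitrile at B3LYP-D3(BJ)/def2-SVP, in electronic energy, raises the barrier, counted from the reactant at its lowest located minimum, by 1.5 kcal/mol. Alongside it, going from the gas phase to the SMD (solvation model based on density) continuum model of toluene at B3LYP-D3(BJ)/def2-SVP, in electronic energy, raises the barrier, counted from the reactant at its lowest located minimum, by 1.1 kcal/mol. What separates the two ends of the path? The calculation finds a 20.4 kcal/mol reaction energy in electronic energy between the minima at the two ends of the path at ωB97M-V/def2-TZVP//B3LYP-D3(BJ)/def2-SVP in the gas phase. At this level the step is uphill between these minima, so the forecaster's guess that it would be roughly thermoneutral to modestly exothermic does not hold.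

How long is C9-C7 at the saddle point? The optimised structures have C9-C7 measuring 1.57 Å at the reactant end of the path, against C9-C7 measuring 2.25 Å at the transition state. The forecast of 2.10 Å for C9-C7 was 0.15 Å too short, which counts as a hit.

Bond orders are Wiberg bond orders in the IAO basis and charges are IAO charges, at B3LYP-D3(BJ)/def2-SVP. Where does the charge stand on the two ends of the breaking bond? The carbonyl carbon has a charge of 0.33 e on C9 at the reactant end of the path, then a charge of 0.34 e on C9 at the transition state. The methyl-bearing carbon has a charge of -0.14 e on C7 at the reactant end of the path, then a charge of -0.21 e on C7 at the transition state.

How far have the four changing bonds come? The saddle point shows a C9-C7 bond order of 0.33 and a C8-C1 bond order of 1.21. Beside them stand a C9-C8 bond order of 1.37 and a C1-C7 bond order of 1.34. How much of the break is done? C9-C7 has made 67% of its change in bond order. As to the look of the saddle point, the blind forecast that the transition state would be central does not hold: the saddle point is late.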